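`C[CH:1]([C:6](N)=O)/[CH:3]=[N:2]\[N:5]=[CH2:9]`

Which groups sit at the reacting atoms? C1 is a saturated carbon carrying one hydrogen, a methyl group and the amide group, whose carbonyl carbon is C6. C1 is also joined to C3, the carbon end of a carbon-nitrogen double bond. N2, the nitrogen of that double bond, is joined to N5, and N5 is doubly bonded to C9, a methylene end. C6 bears the carbonyl oxygen and an amino group. The step as drawn is `C[CH:1]([C:6](N)=O)/[CH:3]=[N:2]\[N:5]=[CH2:9]>>C[CH-:1]/[CH:3]=[N:2]\[N+:5]([C:6](N)=O)=[CH2:9]`.

The steps classed with this one are steps that start from one molecule, taken from two public data sets and computed anew; they share one pattern of bonds with it: a carbon-nitrogen bond forms and a carbon-carbon bond breaks. Of a structure only the changing bonds, and which of them have an atom in common, decide on membership; 10 non-hydrogen atoms is the largest member's size.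

Which bonds change as drawn? The carbon-nitrogen bond of the pattern is C6-N5, a new bond at the nitrogen three bonds from C1. The carbon-carbon bond is C1-C6, and it breaks. The amide group passes from C1 to N5, across C3 and N2.

What is new in the product? N5 carries the amide group and bears a formal positive charge, with N2, C6 and C9 as its neighbours. C1 bears a formal negative charge, and its neighbours are the methyl group, one hydrogen and C3. The two opposite charges stand on atoms three bonds apart, in a molecule that is neutral overall.

The geometries come from B3LYP-D3(BJ)/def2-SVP; the barriers, electronic energies in the gas phase, count from the minimum at the reactant end of the path.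

At B3LYP/def2-SVP this step's barrier is 41.1 kcal/mol, at B3LYP-D3(BJ)/def2-SVP 39.9 kcal/mol: a move by -1.2 kcal/mol. Among the 297 steps of its class computed alike the median move is -0.3 kcal/mol; between -1.0 kcal/mol and +0.4 kcal/mol lie eight of ten: this step lies under the lower end of that span. In the median the class hardly moves, by -0.3 kcal/mol: what matters is the allowance; for a next step computed alike expect the barrier at B3LYP-D3(BJ)/def2-SVP within 0.7 kcal/mol of its barrier at B3LYP/def2-SVP plus the class's median: the sum lay that near in eight of ten or more of the steps counted. This step's own two misses: 1.2 kcal/mol with nothing added, 0.9 kcal/mol with the median added (40.8 kcal/mol against 39.9 kcal/mol); the second is outside the allowance. This step is one of the 297 steps counted.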